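Look first at what sits on the reacting atoms in `COC(=O)[C:4]#[N+:7][O-:8].CC(=O)[N:9]=[C:5]=O>>COC(=O)[c:4]1[n:7][o:8][c:5](=O)[n:9]1C(C)=O`. On the left, C4 carries the ester group and is joined to N7, which carries O8; N7 bears a positive formal charge and O8 a negative one. In the other molecule, N9 carries the acetyl group and is joined to C5, which also bears a doubly bonded oxygen. The step drawn here, read from left to right, is a 1,3-dipolar cycloaddition of a nitrile oxide to an isocyanate. Two bonds form, C4-N9 and O8-C5, and the drawn product has a ring of five atoms with the ester group on C4 and the acetyl group on N9.

How high is the saddle point between these two sides? Counted from where, and by which method? Does the surrounding medium move it? Any number needs its terms stated first: unless something else is named, an energy here is an electronic energy at ωB97M-V/def2-TZVP on geometries from B3LYP-D3(BJ)/def2-SVP in the gas phase and a barrier is counted from the separated molecules. The climb to the saddle point comes out as a barrier of 23.6 kcal/mol at ωB97M-V/def2-TZVP//B3LYP-D3(BJ)/def2-SVP in the gas phase, in electronic energy, above the separated molecules.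

Is the separated pair the right place to start counting? The two partners also form a complex, a minimum at the reactant end of the path. The count from there gives a barrier of 28.5 kcal/mol at ωB97M-V/def2-TZVP//B3LYP-D3(BJ)/def2-SVP in the gas phase, in electronic energy, above the complex of the two partners. How far apart do those two zeros lie with the method that made the geometries? Counted from the complex of the two partners the barrier in electronic energy at B3LYP-D3(BJ)/def2-SVP in the gas phase is 7.3 kcal/mol higher than counted from the separated molecules. The depth of the complex is no sharp number here: in a double-zeta basis close partners borrow each other's basis functions, and that lowers both the complex and the transition state by a few kcal/mol against the separated molecules.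

What happens to the number when the method changes and the structures do not? Keeping the structures of the saddle point and of the minima on both sides as B3LYP-D3(BJ)/def2-SVP gave them, the barrier in electronic energy above the separated molecules in the gas phase is 20.1 kcal/mol at B3LYP-D3(BJ)/def2-SVP, 25.3 kcal/mol at M06-2X/6-311+G(d,p), 27.7 kcal/mol at M06-2X/def2-TZVP, 23.9 kcal/mol at ωB97X-D/def2-SVP and 23.6 kcal/mol at ωB97M-V/def2-TZVP. What does each change amount to, taken singly? In electronic energy in the gas phase, the change from B3LYP-D3(BJ)/def2-SVP to M06-2X/6-311+G(d,p)//B3LYP-D3(BJ)/def2-SVP raises the barrier, counted from the separated molecules, by 5.2 kcal/mol. Next, in electronic energy in the gas phase, the change from B3LYP-D3(BJ)/def2-SVP to M06-2X/def2-TZVP//B3LYP-D3(BJ)/def2-SVP raises the barrier, counted from the separated molecules, by 7.6 kcal/mol. Then, in electronic energy in the gas phase, the change from B3LYP-D3(BJ)/def2-SVP to ωB97X-D/def2-SVP//B3LYP-D3(BJ)/def2-SVP raises the barrier, counted from the separated molecules, by 3.8 kcal/mol.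

Does a surrounding continuum move the saddle point? Going from the gas phase to a conductor-like polarizable continuum model of acetonitrile at B3LYP-D3(BJ)/def2-SVP, in electronic energy, moves the barrier, counted from the separated molecules, by 0.2 kcal/mol: the two values count as about the same. Next, going from the gas phase to the SMD (solvation model based on density) continuum model of acetonitrile at B3LYP-D3(BJ)/def2-SVP, in electronic energy, moves the barrier, counted from the separated molecules, by 0.9 kcal/mol: the two values count as about the same. Then, going from the gas phase to a conductor-like polarizable continuum model of toluene at B3LYP-D3(BJ)/def2-SVP, in electronic energy, moves the barrier, counted from the separated molecules, by 0.0 kcal/mol: the two values count as about the same. Finally, going from the gas phase to the SMD (solvation model based on density) continuum model of toluene at B3LYP-D3(BJ)/def2-SVP, in electronic energy, moves the barrier, counted from the separated molecules, by 0.2 kcal/mol: the two values count as about the same.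

Where does the step lead? The step shows a reaction energy of -49.1 kcal/mol at ωB97M-V/def2-TZVP//B3LYP-D3(BJ)/def2-SVP in the gas phase, in electronic energy, between the minima at the two ends of the path. It also shows a reaction energy of -39.8 kcal/mol at B3LYP-D3(BJ)/def2-SVP in the gas phase, in electronic energy, between the minima at the two ends of the path.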